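The forecaster thought first of a hydrogen shift between two neighbouring ring atoms. The drawn structures carry that reading: in `Nc1o[cH:9][n:4][cH:1]1` the hydrogen H1 sits on the ring carbon C1, and in `Nc1[o+][cH:9][nH:4][c-:1]1` it sits on the adjacent ring nitrogen N4. C1-H1 breaks and N4-H1 forms, and the three reacting atoms make a ring of three at the transition state. The product is drawn with a formal negative charge on C1 and a formal positive charge on the ring oxygen, while the amino group on the next carbon stays as it is.

From this the forecaster reasoned toward a costly step. It reasoned that the migrating hydrogen would have to bridge two directly bonded atoms, and that the acute angles of such an arrangement should give poor overlap at the saddle point. The forecaster expected the product to lie high above the reactant, since a neutral ring would be exchanged for a charge-separated tautomer. The forecaster thought that the amino group would do nothing to help the negative carbon, and that the medium would offer no support to separated charges. On the geometry, the forecaster expected a transition state close to the product in character. The breaking bond should then be stretched past its usual length, and the forming bond should already be short.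

The calculation can be followed along the same line, geometry before energy. It starts with C1-H1 at 1.09 Å at the reactant end of the path and finishes with N4-H1 at 1.02 Å at the product end of the path. At the saddle point the calculation gives 1.16 Å for N4-H1 and 1.39 Å for C1-H1 at the transition state, with a single imaginary frequency of 1693i cm-1. How much bonding these distances carry needs a definition: by bond order is meant the Wiberg bond order in the IAO basis, by charge the IAO charge, at B3LYP-D3(BJ)/def2-SVP. On that footing the calculation gives an N4-H1 bond order of 0.50 at the transition state and a C1-H1 bond order of 0.35. For the pair as a whole, the two forming and breaking bonds have made 60% of their change in bond order on average. The third bond of the set, unchanged in the drawings, appears with an N4-C9 bond order of 1.51. The charges come next, beginning with the carbon. The calculation gives C1 with a charge of -0.18 e at the reactant end of the path and then C1 with a charge of -0.39 e at the transition state. The migrating atom goes from H1 with a charge of 0.15 e at the reactant end of the path to H1 with a charge of 0.33 e at the transition state. As to the shape of the profile, the path has a single stage.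

The energies need a convention: unless something else is named, an energy here is an electronic energy at M06-2X/def2-TZVP on geometries from B3LYP-D3(BJ)/def2-SVP in the gas phase, and a barrier is counted from the minimum at the reactant end of the path. For the two ends the calculation gives a reaction energy of 48.1 kcal/mol in electronic energy between the minima at the two ends of the path at M06-2X/def2-TZVP//B3LYP-D3(BJ)/def2-SVP in the gas phase. For the climb, the same saddle point gives a barrier in electronic energy above the minimum at the reactant end of the path in the gas phase of 89.9 kcal/mol at B3LYP-D3(BJ)/def2-SVP, 89.9 kcal/mol at ωB97M-V/def2-TZVP and 90.2 kcal/mol at M06-2X/def2-TZVP.

The verdicts can now be taken item by item. On the forming bond, the blind forecast of 1.28 Å for N4-H1 at the transition state came out 0.12 Å too long, which counts as a hit. On the breaking bond, the forecast of 1.38 Å for C1-H1 came out 0.01 Å too short, which counts as a hit. On the character of the saddle point, the blind forecast that the transition state would be late does not hold: the saddle point is central. On the height of the climb, the blind forecast of 72.0 kcal/mol for the barrier in electronic energy above the minimum at the reactant end of the path at M06-2X/def2-TZVP//B3LYP-D3(BJ)/def2-SVP in the gas phase came out 18.2 kcal/mol too low.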